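A: Look at the groups in `C1CC1[C:5](=[CH2:8])/[CH:9]=[CH:4]\[CH3:2]>>C1CC1/[C:5]([CH3:8])=[CH:9]/[CH:4]=[CH2:2]`. On the left, C5 carries a cyclopropyl ring and a methylene end, C8, and it is joined to C9.

B: And the other end of the chain?

A: C9 is double-bonded to C4, and C4 bears a methyl group, C2. C5 and C2 stand cis across that double bond, and H2 is one of the methyl hydrogens on C2.

B: What has changed on the right?

A: The former H2 now stands on C8, so C8 has become a methyl group on C5. C2 is the methylene end of a vinyl group on C9.

B: How many atoms lie between the carbon that gives up H2 and the carbon that takes it?

A: Three: C4, C9 and C5. H2-C2 breaks and H2-C8 forms, and the two double bonds of the chain each stand one place along. Both sides are conjugated dienes.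

B: Does the ring take part?

A: Its three carbons carry no labels, and it stands intact on C5 on both sides. Every structure as drawn is neutral, with no formal charge on any atom.

B: And the double-bond geometry on the right?

A: The cyclopropyl ring and C4 stand trans across the double bond between C5 and C9, and C8 and C4 stand cis across it.

B: How high is the climb for this shift?

A: No structure was relaxed in a solvent: each number there rests on single points at the gas-phase geometries and is set against the gas phase; energies are electronic, at B3LYP-D3(BJ)/def2-SVP, the barrier counted from the minimum at the reactant end of the path; 0.5 kcal/mol or less counts as about the same. The calculation gives the shift of H2 from C2 to C8 a barrier of 32.3 kcal/mol in the gas phase.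

B: For acetonitrile, the conductor-like model lowers the barrier by 0.4 kcal/mol; SMD lowers it by 0.6 kcal/mol: the first counts as about the same as in the gas phase.

A: For toluene, the conductor-like model lowers the barrier by 0.2 kcal/mol; SMD lowers it by 0.3 kcal/mol: both count as about the same as in the gas phase.

B: Acetonitrile and toluene leave the barrier about where the other does, 0.2 kcal/mol apart, both in the conductor-like model.

A: The charges are IAO charges. The named atoms are the methyl carbon C2, its hydrogen H2, the chain carbons C4, C9 and C5, and the methylene end C8; at them H2-C8 forms, H2-C2 breaks, C2-C4 and C9-C5 each rise to a double bond, and C4-C9 and C5-C8 each drop to a single bond.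

B: At the transition state the named atoms bear about as much charge, signs aside, as at the reactant end of the path.

A: Of every 100 steps computed alike whose named atoms bear about as much charge, signs aside, at the transition state, acetonitrile in the conductor-like model lowers the barrier in 51, leaves it about the same in 33 and raises it in 16: this step is one of the 33 with about the same barrier; in SMD acetonitrile lowers this step's barrier.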